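Reactant end of the path, every bond still as drawn. The step, labelled: `C[C:2](=O)[O:6][N-:7][C:8](=[O:4])[C:3]1(C=O)CC1>>C[C:2](=O)[O-:6].O=C[C:3]1([N:7]=[C:8]=[O:4])CC1`. As drawn, from left to right, this step is a Lossen rearrangement of an O-acyl hydroxamate anion to an isocyanate and a carboxylate ion.

Reading the left side atom by atom. N7 carries the negative charge and has two neighbours, O6 and C8. O6 is bonded to C2, the carbonyl carbon of the acetyl part. C8 is a carbonyl carbon too, with O4 on it, and it is bonded to C3. C3 is a member of a three-membered ring and also bears the formyl group. On the right side, C3 is bonded to N7, N7 and C8 share a double bond, C8 keeps O4, and O6 stands with C2 in the separate carboxylate ion. C3-N7 forms, C3-C8 breaks, N7-O6 breaks, and C8-N7 rises to a double bond. So two bonds break and one forms, and each of the three touches C3 or N7. Open for now: where the top of the climb lies, and whether these bonds change together or one after the other.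

Conventions for later reading: unless something else is named, an energy here is an electronic energy at B3LYP-D3(BJ)/ma-def2-SVP (with p functions on hydrogen) in a conductor-like polarizable continuum model of water and a barrier is counted from the minimum at the reactant end of the path; the geometries were optimised in that medium too. Charges are IAO charges and bond orders are Wiberg bond orders in the IAO basis.

Now look at N7 and its bonds to O6 and C3: the point at 26% of the stretch of the path in which the bonds change has an electronic energy at B3LYP-D3(BJ)/ma-def2-SVP (with p functions on hydrogen) in a conductor-like polarizable continuum model of water of 23.0 kcal/mol above the minimum at the reactant end of the path, with 2.15 Å for C3-N7 (bond order 0.12), 1.58 Å for C3-C8 (0.80), 1.93 Å for N7-O6 (0.55).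

Where does the transition state lie? The transition state comes at 44% of the stretch of the path in which the bonds change. The climb to it amounts to a barrier that comes to 29.3 kcal/mol above the minimum at the reactant end of the path, in electronic energy at B3LYP-D3(BJ)/ma-def2-SVP (with p functions on hydrogen) in a conductor-like polarizable continuum model of water. For the same climb the calculation also has a barrier that comes to 32.6 kcal/mol above the minimum at the reactant end of the path, in electronic energy at ωB97M-V/def2-TZVP//B3LYP-D3(BJ)/ma-def2-SVP (with p functions on hydrogen) in a conductor-like polarizable continuum model of water.

How far have the three bonds come at that saddle point? The three forming and breaking bonds have made 48% of their change in bond order at the transition state, on average: by that measure (under 40% early, over 60% late) it is central; where it lies on the way, in per cent of the stretch, is another measure. Which of them has moved the most there? At the transition state, N7-O6 is further along than C3-N7, and C3-C8 and C3-N7 are about equally far along at the transition state.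

Do the bonds change together or one after the other? Along the path N7-O6 changes before C3-C8, and along the path C3-C8 and C3-N7 change together. Along the path the bonds change in one stage. Taken bond by bond, N7-O6 is half changed at 32% of the stretch of the path in which the bonds change, C3-C8 is half changed at 52% of that stretch, and C3-N7 is half changed at 54% of that stretch.

Now C3, with its bonds to N7 and C8: the point at 99% of the stretch of the path in which the bonds change has an electronic energy at B3LYP-D3(BJ)/ma-def2-SVP (with p functions on hydrogen) in a conductor-like polarizable continuum model of water of 10.4 kcal/mol below the minimum at the reactant end of the path, with 1.47 Å for C3-N7 (bond order 0.90), 2.10 Å for C3-C8 (0.06), 2.67 Å for N7-O6 (0.01). The path goes on beyond the point at 99% of that stretch: the energy there is still 21.4 kcal/mol above the minimum at the product end of the path. The step has a reaction energy of -31.8 kcal/mol between the minima at the two ends of the path, in electronic energy at B3LYP-D3(BJ)/ma-def2-SVP (with p functions on hydrogen) in a conductor-like polarizable continuum model of water.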